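The forecaster reasoned from `C1C[N+:7]([O-:5])=[CH:1]C1.C[C:8](C)=[CH:6]C(F)F>>C[C:8]1(C)[C@@H:1]2CCC[N:7]2[O:5][C@@H:6]1C(F)F` that the two methyl groups would make C8 the reluctant end of the alkene. The step drawn here, read from left to right, is a 1,3-dipolar cycloaddition of a nitrone to an alkene. Partner A is `[O-:5][N+:7]1=[CH:1]CCC1`, which bears C1, O5 and N7, and partner B is `C[C:8](C)=[CH:6]C(F)F`, which bears C6 and C8.

Reading the drawing atom by atom settles what must change. Two bonds form, C1-C8 and O5-C6, and a new five-membered ring closes through C1, C8, C6, O5 and N7. C1-N7 drops to a single bond, and C8-C6 drops to a single bond. The old five-membered ring of partner A stays, so the product has two rings that share C1 and N7. C8 ends up bonded to four carbons, two of them in methyl groups, while C6 keeps its hydrogen and its difluoromethyl group.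

Which of the two new bonds should be the longer at the transition state? The forecaster expected C1-C8 to form reluctantly at a carbon on its way to being quaternary. It reasoned that C1-C8 would stay the longer of the two. The forecaster thought the difluoromethyl group on C6 would pull electron density toward itself. It reasoned that the nucleophilic O5 would bond to C6 readily and that this bond would stay short.

How high should the barrier be, and where should the transition state lie? The forecaster reasoned that a trisubstituted alkene and a quaternary centre in the making would raise the barrier above that of a simple terminal alkene. It thought the pull of the fluorines would make up for this only in part. The transition state was expected to be central between reactants and product.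

Now the optimised saddle point, starting with the carbon-carbon bond. The optimised structures have a C1-C8 distance of 1.57 Å at the product end of the path and a C1-C8 distance of 2.15 Å at the transition state. The forecast of 2.40 Å for C1-C8 proved 0.25 Å too long. On the oxygen side, the computed path has an O5-C6 distance of 1.43 Å at the product end of the path and an O5-C6 distance of 2.02 Å at the transition state. The forecast of 2.05 Å for O5-C6 proved 0.03 Å too long, which counts as a hit.

The charges are IAO charges and the bond orders are of Wiberg's kind, in the IAO basis, at B3LYP-D3(BJ)/def2-SVP. How far have the bonds come at the saddle point? The two new contacts carry a bond order of 0.43 for C1-C8 at the transition state and a bond order of 0.39 for O5-C6. The saddle point keeps a bond order of 1.29 for C1-N7, a bond order of 1.39 for C8-C6 and a bond order of 1.21 for O5-N7 in the bonds of the two partners. C1-C8 has made 46% of its change in bond order, and O5-C6 has made 41% of its change in bond order. On average the two forming bonds stand at 44% of their change in bond order. The path runs in one stage. As to the place of the saddle point on the path, the blind forecast that the transition state would be central holds: the saddle point is central.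

What does it cost to reach this geometry? Unless the sentence names something else, read every energy as electronic energy at ωB97M-V/def2-TZVP on geometries from B3LYP-D3(BJ)/def2-SVP in the gas phase and every barrier as measured from the separated molecules. Distorting both partners into their saddle-point shapes comes at a price, and the electronic distortion energy of partner A at B3LYP-D3(BJ)/def2-SVP in the gas phase, 17.4 kcal/mol, is larger than that of partner B, 15.7 kcal/mol. Against that price stands an electronic interaction energy of -25.1 kcal/mol between the two distorted partners at the transition state at B3LYP-D3(BJ)/def2-SVP in the gas phase. The whole step, from the two molecules to the bicyclic product, comes to a reaction energy of -31.3 kcal/mol between the separate, relaxed molecules of the two sides, in electronic energy at ωB97M-V/def2-TZVP//B3LYP-D3(BJ)/def2-SVP in the gas phase. Now the climb itself. With the saddle point and the minima on both sides kept as optimised at B3LYP-D3(BJ)/def2-SVP, the barrier in electronic energy above the separated molecules in the gas phase comes to 7.9 kcal/mol at B3LYP-D3(BJ)/def2-SVP, 8.3 kcal/mol at B3LYP-D3(BJ)/6-31G(d), 13.4 kcal/mol at PBE0-D3(BJ)/def2-TZVP, 9.9 kcal/mol at ωB97X-D/def2-SVP and 14.5 kcal/mol at ωB97M-V/def2-TZVP. The blind forecast of 19.5 kcal/mol for the barrier in electronic energy above the separated molecules at ωB97M-V/def2-TZVP//B3LYP-D3(BJ)/def2-SVP in the gas phase proved 5.0 kcal/mol too high.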